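`CC(=O)OC[C:9](=[O:2])[CH:6]=[C:10]=[O:5].CS(=O)(=O)/[N:4]=[CH:1]/C>>CC(=O)OC[C:9]1=[CH:6][C:10](=[O:5])[N:4](S(C)(=O)=O)[C@@H:1](C)[O:2]1`

`c1cc([C:9]([CH:6]=[C:10]=[O:5])=[O:2])co1.CS(=O)(=O)/[N:4]=[CH:1]/C>>CS(=O)(=O)[N:4]1[C:10](=[O:5])[CH:6]=[C:9](c2ccoc2)[O:2][C@H:1]1C`

The pair shown is made of two reactions of a single class: each time, from left to right as drawn, a [4+2] cycloaddition of an alpha-oxoketene with an imine to a 2,3-dihydro-1,3-oxazin-4-one.

Common to both reactions are the imine and the five atoms of the alpha-oxoketene chain. On the left-hand side of each stands the imine, with C1 doubly bonded to N4, a methyl group on C1 and a methylsulfonyl group on N4. Beside it stands the alpha-oxoketene, in which O2 is doubly bonded to C9, C9 singly bonded to C6, C6 doubly bonded to C10, and C10 doubly bonded to O5. On the right-hand side of each stands one molecule, built on a six-membered ring of O2, C9, C6, C10, N4 and C1. The right-hand side has two bonds that the left-hand side lacks: O2-C1 and C10-N4, the new bonds that close the ring. No pair of atoms bonded on the left is parted on the right. C9-C6 rises to a double bond. O2-C9 drops to a single bond. C6-C10 drops to a single bond, and C1-N4 drops to a single bond.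

The one group that is changed sits on C9. In the acetoxymethyl member it is the acetoxymethyl group, joined to C9 through its methylene carbon; in the 3-furyl member it is the 3-furyl ring, joined to C9 through a ring carbon. On the left-hand side C9 is the ketone carbon, and on the right-hand side it is a ring atom bonded to O2 and C6. The group therefore stands on an atom whose bonds change, on each side. O2 stands between C9 and C1, and C6 stands between C9 and C10.

The same structures, those optimised at B3LYP-D3(BJ)/def2-SVP, are used at both levels; only the level changes; the reaction energies stay electronic and in the gas phase; reaction energies are ranked with their signs, the more negative being the lower, and not ranked at 1.0 kcal/mol or less apart; for both members the reaction energy is taken between the separate, relaxed molecules of the two sides, right-hand side less left-hand side.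

Taken at B3LYP/def2-SVP, the reaction energy is -27.7 kcal/mol in the acetoxymethyl member's case and -30.6 kcal/mol in the 3-furyl member's, so that the 3-furyl member lies 2.9 kcal/mol lower.

For the reaction energy at B3LYP-D3(BJ)/def2-SVP the calculation returns -37.0 kcal/mol for the acetoxymethyl member and -40.4 kcal/mol for the 3-furyl member: the 3-furyl member is lower in reaction energy by 3.4 kcal/mol.

Subtracting the acetoxymethyl member's reaction energy from the 3-furyl member's gives the energy of a formal exchange: the 3-furyl member's reaction forwards, the acetoxymethyl member's backwards.

Between B3LYP/def2-SVP and B3LYP-D3(BJ)/def2-SVP the shifts in reaction energy are -9.3 kcal/mol for the acetoxymethyl member, -9.8 kcal/mol for the 3-furyl member; with its sign, the difference is -2.9 kcal/mol before and -3.4 kcal/mol after the change, 0.5 kcal/mol apart.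

Within the class (40 counted pairs from 35 reactions), a pair's difference changes by a median of 0.6 kcal/mol, against 10.1 kcal/mol for a reaction energy alone, both as sizes; in eight pairs out of ten the change is 1.1 kcal/mol or less; 30 pairs can be ranked at B3LYP/def2-SVP, and at B3LYP-D3(BJ)/def2-SVP the ranking is unchanged in 27, reversed in none and lost, as too close, in 3; this pair is one of the pairs counted for the class.

For a pair of the class that was not counted, the difference at B3LYP-D3(BJ)/def2-SVP can be put equal to the one at B3LYP/def2-SVP, a rule that is off by 1.1 kcal/mol or less eight times out of ten; in 27 of the 30 ranked pairs the lower member stays the same; one reaction energy alone shifts by 10.1 kcal/mol in the median, at least double the 0.6 kcal/mol of a difference; the 1.1 kcal/mol reflects how the differences scatter, not how accurate either level is.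

This pair: a change of 0.5 kcal/mol in the difference, within the 1.1 kcal/mol that covers eight pairs in ten; and the 3-furyl member keeps the lower reaction energy from B3LYP/def2-SVP to B3LYP-D3(BJ)/def2-SVP.

How often such an estimate holds was counted on some computed cases of the class; for further cases it may hold less often.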